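`C/[N+:5]([CH2-:6])=[CH:1]\C#N.CC(=O)O[CH:9]=[CH2:3]>>CC(=O)O[C@@H:9]1[C@H:1](C#N)[N:5](C)[CH2:6][CH2:3]1`

`C/[N+:5]([CH2-:6])=[CH:1]\C#N.C[CH:9]=[CH2:3]>>C[N:5]1[CH2:6][CH2:3][C@H:9](C)[C@@H:1]1C#N`

One class holds both reactions shown: taken from left to right as drawn, either one is a 1,3-dipolar cycloaddition of an azomethine ylide to an alkene.

The single change between the two structures: the acetoxy member has an acetoxy group on C9, the methyl member a methyl group on C9. C9 is one of the atoms whose bonds change, and the group sits directly on it on both sides of the arrow, joined through oxygen in the acetoxy member and through carbon in the methyl member. Left-hand side, both members: two separate molecules. One is the azomethine ylide, with a cyano group on C1, a methyl group and a formal positive charge on N5, and a formal negative charge on the methylene end C6. The other is the alkene made up of C9 and C3 plus the varied group. Right-hand side: one neutral molecule with a five-membered ring of C1, N5, C6, C3 and C9. C1-C9 forms and C6-C3 forms. No bond is gone outright. C9-C3 drops to a single bond, and the double bond between C1 and N5 drops to a single bond. The formal charges on N5 and C6 are gone. In the ring, C9 with its group stands next to C1, which bears the cyano group.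

The four numbers rest on the structures optimised in the gas phase; what is compared throughout is the electronic reaction energy at B3LYP-D3(BJ)/def2-SVP; two reaction energies within 1.0 kcal/mol of each other are too close to call; otherwise the more negative one is named as the lower; one definition serves both members: right-hand side less left-hand side, taken between the separate, relaxed molecules of the two sides.

Taken in the gas phase, the reaction energy is -58.5 kcal/mol in the acetoxy member's case and -56.8 kcal/mol in the methyl member's; the two differ by 1.7 kcal/mol, with the acetoxy member the lower.

In a conductor-like polarizable continuum model of acetonitrile, -53.0 kcal/mol is computed as the reaction energy of the acetoxy member, -52.4 kcal/mol as that of the methyl member: too close to call, the difference being 0.6 kcal/mol.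

On paper, the methyl member's reaction forwards and the acetoxy member's backwards add up to an exchange, whose energy is the methyl member's reaction energy less the acetoxy member's.

On going from the gas phase to the conductor-like model of acetonitrile the reaction energy of the acetoxy member shifts by +5.5 kcal/mol, the one of the methyl member by +4.4 kcal/mol; the difference reads +1.7 kcal/mol in the gas phase and +0.6 kcal/mol in the conductor-like model of acetonitrile and so changes by 1.1 kcal/mol.

The count for this class covers 381 pairs built from 354 reactions: a pair's difference changes by a median of 0.5 kcal/mol, against 4.3 kcal/mol for a reaction energy alone, both as sizes; in eight pairs out of ten the change is 1.0 kcal/mol or less; a lower member is named in the gas phase in 298 pairs; in the conductor-like model of acetonitrile that member stays lower in 280, gives way in none, and the call is too close in 18; that count includes this pair.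

If a further pair from the class is to be judged, carry the difference in the gas phase over unchanged; eight times out of ten the difference in the conductor-like model of acetonitrile lies within 1.0 kcal/mol of that; the ranking is kept in 280 of 298 ranked pairs; single reaction energies are shifted at least twice as much, 4.3 kcal/mol against 0.5 kcal/mol in the median; the accuracy of the continuum model is not what these counts test.

In this pair the difference changes by 1.1 kcal/mol, outside the rule's 1.0 kcal/mol; in the gas phase the lower reaction energy belongs to the acetoxy member; in the conductor-like model of acetonitrile the call is too close.

How often such an estimate holds was counted on some computed cases of the class; for further cases it may hold less often.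

With the geometries unchanged, a better level, ωB97M-V/def2-TZVP, gives gas-phase reaction energies of -66.4 kcal/mol for the acetoxy member and -63.6 kcal/mol for the methyl member. In acetonitrile, by the same solvent shifts as above, they become -60.9 kcal/mol for the acetoxy member and -59.2 kcal/mol for the methyl member, so there the acetoxy member has the lower reaction energy.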